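`O=[C:1]=[CH2:7].O=[C:2]=[CH2:8]`

Two bonds have to be made and two carbon-carbon double bonds have to be given up: C7-C2 forms and C1-C8 forms, while C7-C1 drops to a single bond and C8-C2 drops to a single bond, as drawn in `O=[C:1]=[CH2:7].O=[C:2]=[CH2:8]>>O=[C:1]1[CH2:7][C:2](=O)[CH2:8]1`. Both reactants are ketene, `C=C=O`, and only the labels tell the two copies apart. One copy is `O=[C:1]=[CH2:7]`, with the carbonyl carbon C1 doubly bonded to the methylene carbon C7; the other is `O=[C:2]=[CH2:8]`, with the carbonyl carbon C2 doubly bonded to the methylene carbon C8. Each carbonyl carbon thus carries two double bonds, one to its oxygen and one to its methylene carbon. Neither molecule carries a substituent: the carbonyl carbon holds only oxygen and the methylene carbon, and the methylene carbon holds two hydrogen atoms. Next to the reacting atoms, then, stand only these oxygen and hydrogen atoms. Each new bond runs from the methylene carbon of one molecule to the carbonyl carbon of the other. The product is `O=C1CC(=O)C1`, and its ring is a four-membered carbon ring. In the labelled form, `O=[C:1]1[CH2:7][C:2](=O)[CH2:8]1`, the ring runs C1, C7, C2, C8 and back to C1. The ring atoms alternate: each carbonyl carbon lies between the two methylene carbons, and each methylene carbon lies between the two carbonyl carbons. C1 and C2 keep their oxygen atoms as ketone carbonyl groups, with no bond between these two ring atoms. C7 and C8 keep their two hydrogen atoms each and are now ring methylene groups. The drawings fix the two ends and the atoms involved; they do not tell how the path between them runs. The product holds every atom of both reactants. A card of this reaction's class is counted over 40 reactions that we have computed ourselves, each with a path that joins its two ends; each is, as drawn, a [2+2] cycloaddition of two ketenes to a cyclobutane-1,3-dione; all of them pair two ketenes with at most one group each. A barrier counts from the separated molecules; all energies are electronic, at ωB97M-V/def2-TZVP//B3LYP-D3(BJ)/def2-SVP in the gas phase. The card's median barrier is 16.1 kcal/mol, and eight of ten of its barriers lie between 8.6 kcal/mol and 20.6 kcal/mol. As an estimate for a member left out, the median of the others has a mean absolute error of 4.3 kcal/mol; for 25% of the members it lies within two kcal/mol. For this reaction the estimate, the median of the other members, is 15.8 kcal/mol. The calculation gives a barrier of 22.9 kcal/mol. That lies over the upper end of the span of the card's middle eight tenths. The estimate missed by 7.1 kcal/mol, too low; that is larger than the card's mean error of 4.3 kcal/mol. At the saddle point, for C7-C2 eight of ten of the card's reactions have 1.70 Å to 1.91 Å, the card estimates 1.76 Å, and the calculation gives 1.74 Å; for C1-C8 eight of ten of the card's reactions have 2.57 Å to 2.84 Å, the card estimates 2.71 Å, and the calculation gives 2.57 Å. By how far its bonds have changed, this is a central transition state.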